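What barrier does each of the exo and endo paths of `C1CC12[CH:9]=[CH:4][CH:7]=[CH:8]2.c1coc([CH:2]=[O:6])n1>>c1coc([C@H:2]2[C@H:9]3C4(CC4)[C@H:8]([CH:7]=[CH:4]3)[O:6]2)n1` have, and which path comes out favoured?

Start with the two molecules as drawn. In `C1CC12[CH:9]=[CH:4][CH:7]=[CH:8]2` the diene runs C9, C4, C7, C8 inside a five-membered ring, and its two ends, C9 and C8, both stand next to the spiro carbon that carries the cyclopropane ring. In `c1coc([CH:2]=[O:6])n1` the carbonyl carbon C2 carries one hydrogen and the oxazole ring, attached through the ring carbon that lies between the ring oxygen and the ring nitrogen. O6 is the carbonyl oxygen.

Two bonds must form: C9-C2 and C8-O6. Across the reaction as drawn, C2-O6 drops to a single bond, C9-C4 and C7-C8 each drop to a single bond, and C4-C7 rises to a double bond. At the transition state the reacting atoms C9, C4, C7, C8, O6 and C2 form a ring of six atoms.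

Both paths make these same bonds. They go by two names: the exo path ends at `[CH:7]1=[CH:4][C@H:9]2[C@H:2](c3ncco3)[O:6][C@@H:8]1C21CC1` and the endo path at `[CH:4]1=[CH:7][C@H:8]2[O:6][C@@H:2](c3ncco3)[C@@H:9]1C21CC1`. In each product the oxazole ring stays on C2, the carbon between C9 and C8 keeps its cyclopropane ring, and C4-C7 is the double bond.

The forecaster reasoned that the pi electrons of the oxazole ring could overlap with the developing double bond on the endo path. It argued that an oxazole on the exo path would have to pass near the cyclopropane bridge. The forecaster thought that the lone pairs of the carbonyl oxygen and the short carbon-oxygen bond should weaken any preference between the paths. The forecaster expected that the endo path would keep an edge over the exo path. It guessed a figure for the gap as well.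

For the energies, what follows is electronic energy at ωB97M-V/def2-TZVP on geometries from B3LYP-D3(BJ)/def2-SVP in the gas phase, with each barrier counted from the separated molecules, wherever nothing else is named. The blind forecast that the endo path would have the lower barrier holds: the barrier in electronic energy above the separated molecules at ωB97M-V/def2-TZVP//B3LYP-D3(BJ)/def2-SVP in the gas phase on the exo path, 19.5 kcal/mol, is higher than that on the endo path, 18.4 kcal/mol. As for the size of the gap, the blind forecast of 1.3 kcal/mol for the gap by which the endo path would lie below the other, both barriers taken in electronic energy above the separated molecules at ωB97M-V/def2-TZVP//B3LYP-D3(BJ)/def2-SVP in the gas phase, came out 0.2 kcal/mol too large, which counts as a hit.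

In the calculation, the barrier in electronic energy above the separated molecules at ωB97M-V/def2-TZVP//B3LYP-D3(BJ)/def2-SVP in the gas phase of the endo path lies 1.1 kcal/mol below that of the exo path, and the endo path is favoured over the exo path, of the paths computed.

How far have the reacting bonds come at the two saddle points? Bond orders are Wiberg bond orders in the IAO basis and charges are IAO charges, at B3LYP-D3(BJ)/def2-SVP. The transition state is central in both paths. Setting the two transition states side by side, the two paths are about the same in the mean share of their change in bond order that the two forming bonds have made, the charge on C9, the charge on C8, the charge on C2, the charge on O6 and the synchronicity, all at the transition state.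

Each path then runs on to its own product, and the reaction energy in electronic energy between the separate, relaxed molecules of the two sides at ωB97M-V/def2-TZVP//B3LYP-D3(BJ)/def2-SVP in the gas phase on the exo path, -9.4 kcal/mol, and that on the endo path, -8.8 kcal/mol, are about the same.

The barriers can be read a second time, and the barrier in electronic energy above the separated molecules at B3LYP-D3(BJ)/def2-SVP in the gas phase on the exo path, 17.5 kcal/mol, and that on the endo path, 16.6 kcal/mol, are about the same.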